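The forecaster looked at `C1CC1[N+:1](=[CH2:4])[O-:8].COC[C:2]#[C:5]C>>COC[C:2]1=[C:5](C)[O:8][N:1](C2CC2)[CH2:4]1` and mistook C4 for the more nucleophilic end of the nitrone, which is in fact the oxygen. As drawn, from left to right, this step is a 1,3-dipolar cycloaddition of a nitrone to an alkyne. Partner A is `[CH2:4]=[N+:1]([O-:8])C1CC1`, which bears N1, C4 and O8, and partner B is `C[C:5]#[C:2]COC`, which bears C2 and C5.

Start with what the drawing gives. N1 carries the cyclopropyl group, and C4 is a methylene end. As drawn, N1 has a formal plus charge and O8 a formal minus charge, and both are gone in the product. C2 bears the methoxymethyl group and C5 the methyl group, and these groups stay on their carbons. Two bonds form, C4-C2 and O8-C5, and they close a five-membered ring in which N1 and O8 stay bonded. C4-N1 drops to a single bond, and the triple bond C2-C5 drops to a double bond.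

The forecaster reasoned that carbon-carbon bonds in such transition states would usually be the shorter kind. It expected C4-C2 to be the shorter of the two new bonds and O8-C5 a little longer. The forecaster pictured both new bonds still well beyond their final lengths and the alkyne only partly bent. It concluded that the transition state should sit in the middle of the path.

The forecaster reasoned that the straight alkyne would have to bend on the way to the ring. It thought, mistakenly, that the new single bonds would make up poorly for the lost pi bonding of the triple bond; once formed, such bonds more than make up for it. It also judged that the alkyl-type groups on the alkyne would bring no strong activation. It expected these points to give a real barrier, and it guessed a figure for it.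

Now to the calculation. A chemist planning this step wants the shape of the saddle point before its height. The path runs in one stage. How long are the new bonds at the saddle point? The optimised structure has C4-C2 at 2.12 Å at the transition state. The forecast of 2.20 Å for C4-C2 came out 0.08 Å too long, which counts as a hit. The other new bond stands with O8-C5 at 2.18 Å. The forecast of 2.30 Å for O8-C5 came out 0.12 Å too long, which counts as a hit. The finished ring carries C4-C2 at 1.51 Å at the product end of the path and O8-C5 at 1.37 Å.

Lengths alone leave open how far each bond has come. By bond order is meant the Wiberg bond order in the IAO basis, by charge the IAO charge, at B3LYP-D3(BJ)/def2-SVP. The new bonds show a bond order of 0.37 for C4-C2 at the transition state and a bond order of 0.29 for O8-C5. Among the bonds that the starting molecules bring along, the calculation has a bond order of 1.37 for C4-N1, a bond order of 2.40 for C2-C5 and a bond order of 1.22 for N1-O8. C4-C2 has covered 37% of the way to its product bond order, and O8-C5 has covered 28% of the way to its product bond order. On average the two forming bonds stand at 32% of their change in bond order. The blind forecast that the transition state would be central does not hold: the transition state is early.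

Now the charges. The oxygen end pairs O8 with a charge of -0.53 e at the reactant end of the path with O8 with a charge of -0.46 e at the transition state. Its partner in the new bond pairs C5 with a charge of -0.02 e at the reactant end of the path with C5 with a charge of 0.02 e at the transition state. Between the two molecules the calculation has a net charge of 0.01 e on partner A at the transition state and a net charge of -0.01 e on partner B at the transition state.

With the geometry read, the energies are next. Unless the sentence names something else, read every energy as electronic energy at PBE0-D3(BJ)/def2-TZVP on geometries from B3LYP-D3(BJ)/def2-SVP in the gas phase and every barrier as measured from the separated molecules. Where do the frontier orbitals lie? Partner A has the HOMO of partner A at -6.1 eV at B3LYP-D3(BJ)/def2-SVP and the LUMO of partner A at -0.7 eV at B3LYP-D3(BJ)/def2-SVP. Partner B has the HOMO of partner B at -7.0 eV at B3LYP-D3(BJ)/def2-SVP and the LUMO of partner B at 0.8 eV at B3LYP-D3(BJ)/def2-SVP. The gap from the HOMO of partner B to the LUMO of partner A at B3LYP-D3(BJ)/def2-SVP, 6.2 eV, is smaller than the gap from the HOMO of partner A to the LUMO of partner B at B3LYP-D3(BJ)/def2-SVP, 7.0 eV.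

What does it cost to pull the two molecules into their saddle-point shapes? The electronic distortion energy of partner A at B3LYP-D3(BJ)/def2-SVP in the gas phase, 12.9 kcal/mol, is larger than that of partner B, 11.3 kcal/mol. Once distorted, the two partners meet with an electronic interaction energy of -17.4 kcal/mol between the two distorted partners at the transition state at B3LYP-D3(BJ)/def2-SVP in the gas phase. The 12.9 kcal/mol of electronic energy to distort partner A, the 11.3 kcal/mol of electronic energy to distort partner B and the electronic interaction energy of -17.4 kcal/mol between them add up to the barrier of 6.8 kcal/mol in electronic energy above the separated molecules at B3LYP-D3(BJ)/def2-SVP in the gas phase.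

How much does a solvent cost on this climb? At B3LYP-D3(BJ)/def2-SVP, in electronic energy, the SMD (solvation model based on density) continuum model of toluene in place of the gas phase raises the barrier, counted from the separated molecules, by 2.7 kcal/mol. At B3LYP-D3(BJ)/def2-SVP, in electronic energy, the SMD (solvation model based on density) continuum model of acetonitrile in place of the gas phase raises the barrier, counted from the separated molecules, by 3.9 kcal/mol.

And what does the whole step deliver? Between starting materials and ring stands a reaction energy that comes to -53.3 kcal/mol in electronic energy between the separate, relaxed molecules of the two sides at PBE0-D3(BJ)/def2-TZVP//B3LYP-D3(BJ)/def2-SVP in the gas phase.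

How high is the climb itself, read with several methods? Keeping the structures of the saddle point and of the minima on both sides as B3LYP-D3(BJ)/def2-SVP gave them, the barrier in electronic energy above the separated molecules in the gas phase is 6.8 kcal/mol at B3LYP-D3(BJ)/def2-SVP, 15.3 kcal/mol at B3LYP/6-31G(d), 11.4 kcal/mol at M06-2X/6-311+G(d,p), 9.2 kcal/mol at ωB97X-D/def2-SVP and 10.0 kcal/mol at PBE0-D3(BJ)/def2-TZVP. The blind forecast of 15.0 kcal/mol for the barrier in electronic energy above the separated molecules at PBE0-D3(BJ)/def2-TZVP//B3LYP-D3(BJ)/def2-SVP in the gas phase came out 5.0 kcal/mol too high.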